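What sits on the reacting atoms, and what must be known about them? The step as drawn is `CC(=O)c1ccc([CH2:8][S:3][S@@:6](C)=[O:7])cc1>>CC(=O)c1ccc([CH:8]=[S:3])cc1.C[S:6][OH:7]`. C8 carries H8, S3 and a benzene ring, and the para position of that ring holds an acetyl group. S3 is joined to S6, and S6 carries a methyl group and O7. The chain therefore runs from H8 over C8, S3 and S6 to O7. On the right-hand side one molecule has become two, and the former H8 now stands on O7. So H8-O7 forms, while H8-C8 and S3-S6 break. C8-S3 rises to a double bond, and S6-O7 drops to a single bond. The acetyl group and the methyl group are drawn alike on both sides.

As drawn, from left to right, this step is a syn elimination of a thiosulfinate over five centres, giving a thiocarbonyl compound and a sulfenic acid.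

The drawing stops there. How high is the saddle point, and how much does that number depend on the level at which it is asked? The geometries come from B3LYP-D3(BJ)/def2-SVP in gas phase. Both minima and the saddle point were optimised there, and at the saddle point the reacting atoms form a ring of five atoms. Each further level is a single point on those geometries.

From what zero is an energy counted here? Barriers are counted from the reactant at its lowest located minimum; unless something else is named they are given in electronic energy, in the gas phase, at B3LYP-D3(BJ)/def2-SVP. For the geometry's own level, the calculation finds a 14.9 kcal/mol barrier in electronic energy above the reactant at its lowest located minimum at B3LYP-D3(BJ)/def2-SVP in the gas phase. What separates the two sides of the equation? Here the calculation has a reaction energy in electronic energy between the separate, relaxed molecules of the two sides at B3LYP-D3(BJ)/def2-SVP in the gas phase that comes to 13.6 kcal/mol.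

Can these values be trusted to stay put when the basis set alone is changed? Take B3LYP-D3(BJ)/def2-TZVP. This single point yields a 22.0 kcal/mol barrier in electronic energy above the reactant at its lowest located minimum at B3LYP-D3(BJ)/def2-TZVP//B3LYP-D3(BJ)/def2-SVP in the gas phase. Set against B3LYP-D3(BJ)/def2-SVP, B3LYP-D3(BJ)/def2-TZVP//B3LYP-D3(BJ)/def2-SVP raises the barrier, counted from the reactant at its lowest located minimum, by 7.1 kcal/mol, both in electronic energy in the gas phase. Beside it stands a reaction energy in electronic energy between the separate, relaxed molecules of the two sides at B3LYP-D3(BJ)/def2-TZVP//B3LYP-D3(BJ)/def2-SVP in the gas phase that comes to 20.8 kcal/mol.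

And with the basis set of the geometry's level kept and the method changed? Now the level is PBE0-D3(BJ)/def2-SVP. The calculation arrives at a 14.6 kcal/mol barrier in electronic energy above the reactant at its lowest located minimum at PBE0-D3(BJ)/def2-SVP//B3LYP-D3(BJ)/def2-SVP in the gas phase. Set against B3LYP-D3(BJ)/def2-SVP, PBE0-D3(BJ)/def2-SVP//B3LYP-D3(BJ)/def2-SVP moves the barrier, counted from the reactant at its lowest located minimum, by 0.3 kcal/mol, which counts as about the same, both in electronic energy in the gas phase. Alongside comes a reaction energy in electronic energy between the separate, relaxed molecules of the two sides at PBE0-D3(BJ)/def2-SVP//B3LYP-D3(BJ)/def2-SVP in the gas phase that comes to 16.4 kcal/mol.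

One level remains to be checked, with a method and a basis set of its own: what does ωB97X-D/6-311+G(d,p) give? Its single point comes to a 21.8 kcal/mol barrier in electronic energy above the reactant at its lowest located minimum at ωB97X-D/6-311+G(d,p)//B3LYP-D3(BJ)/def2-SVP in the gas phase. For the two sides there is a reaction energy in electronic energy between the separate, relaxed molecules of the two sides at ωB97X-D/6-311+G(d,p)//B3LYP-D3(BJ)/def2-SVP in the gas phase that comes to 10.9 kcal/mol. Set against B3LYP-D3(BJ)/def2-SVP, ωB97X-D/6-311+G(d,p)//B3LYP-D3(BJ)/def2-SVP raises the barrier, counted from the reactant at its lowest located minimum, by 6.9 kcal/mol, both in electronic energy in the gas phase. Outside that comparison, ωB97M-V/def2-TZVP, which benchmarks usually find more accurate, gives this step a barrier of 25.4 kcal/mol and a reaction energy of +19.7 kcal/mol on the same geometries.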